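`CO[c:3]1o[cH:6][cH:8][cH:9]1.N#C/[CH:4]=[CH:7]/C#N`

In every member the group that varies sits directly on C3, a furan carbon bonded to the ring oxygen and to C9. C3 is itself one of the carbons that take up a new bond. The other furan carbon to do so is C6, which bears only a hydrogen and is joined to C3 through the ring oxygen. Facing them stand C4 and C7 of the dinitrile `N#C/C=C/C#N`, and each of these two carbons bears a cyano group and a hydrogen. The methoxy case, written out with its labels, is `CO[c:3]1o[cH:6][cH:8][cH:9]1.N#C/[CH:4]=[CH:7]/C#N>>CO[C@@:3]12O[C@@H:6]([CH:8]=[CH:9]1)[C@@H:7](C#N)[C@@H:4]2C#N`.

Which bonds change? C3-C4 forms and C6-C7 forms, in every member. C4-C7 drops to a single bond. C3-C9 drops to a single bond, C8-C6 drops to a single bond, and C9-C8 rises to a double bond. The furan ring has five atoms as drawn. In a product such as `CO[C@:3]12[CH:9]=[CH:8][C@H:6](O1)[C@@H:7](C#N)[C@@H:4]2C#N` the ring oxygen stands as a bridge between C3 and C6. At the transition state the reacting atoms form a ring of six atoms: C3, C4, C7, C6, C8 and C9.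

What differs from member to member? It is the atom that joins the group to C3. Oxygen does so in `CO[c:3]1[cH:9][cH:8][cH:6]o1`, sulfur in `CS[c:3]1[cH:9][cH:8][cH:6]o1` and nitrogen in `CC(=O)N[c:3]1[cH:9][cH:8][cH:6]o1`, where that nitrogen also carries a carbonyl group. In `CC[c:3]1[cH:9][cH:8][cH:6]o1` a carbon of the ethyl group is bound to C3. In `Cl[c:3]1[cH:9][cH:8][cH:6]o1` and `Br[c:3]1[cH:9][cH:8][cH:6]o1` a single halogen atom stands there, chlorine in the one and bromine in the other. As drawn, nothing changes at C6, C4 or C7.

What should these groups do to the barrier? The forecaster reasoned that the furan would supply electrons to the dinitrile. A group feeding electron density into the ring should lower the barrier, and a group withdrawing it should raise it. The forecaster expected that the methoxy group would give the lowest barrier as the strongest donor. The methylthio group should come next as a softer donor with a polarizable sulfur. The acetamido group should stand third, since its carbonyl would pull lone-pair density away from the nitrogen. The ethyl group should follow as a weak donor. The two halogens should deactivate the ring and come after it. The forecaster reasoned that bromine would pull less strongly than chlorine, and it expected that the chloro member would stand highest.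

How much energy separates the two sides of each reaction? Throughout, energies are given in electronic energy at ωB97M-V/def2-TZVP//B3LYP-D3(BJ)/def2-SVP in the gas phase, unless something else is named, and a barrier is counted from the separated molecules. The calculation gives a reaction energy of -18.0 kcal/mol in electronic energy between the separate, relaxed molecules of the two sides at ωB97M-V/def2-TZVP//B3LYP-D3(BJ)/def2-SVP in the gas phase for the methoxy member. Chlorine on C3 brings a reaction energy of -15.6 kcal/mol in electronic energy between the separate, relaxed molecules of the two sides at ωB97M-V/def2-TZVP//B3LYP-D3(BJ)/def2-SVP in the gas phase for the chloro member. With the ethyl group in that place there is a reaction energy of -16.8 kcal/mol in electronic energy between the separate, relaxed molecules of the two sides at ωB97M-V/def2-TZVP//B3LYP-D3(BJ)/def2-SVP in the gas phase for the ethyl member. The bromo case stands at a reaction energy of -15.4 kcal/mol in electronic energy between the separate, relaxed molecules of the two sides at ωB97M-V/def2-TZVP//B3LYP-D3(BJ)/def2-SVP in the gas phase for the bromo member. Nitrogen on C3 comes with a reaction energy of -18.3 kcal/mol in electronic energy between the separate, relaxed molecules of the two sides at ωB97M-V/def2-TZVP//B3LYP-D3(BJ)/def2-SVP in the gas phase for the acetamido member. Sulfur on C3 yields a reaction energy of -14.5 kcal/mol in electronic energy between the separate, relaxed molecules of the two sides at ωB97M-V/def2-TZVP//B3LYP-D3(BJ)/def2-SVP in the gas phase for the methylthio member.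

Can these six values carry a line? Across the series the barrier in electronic energy above the separated molecules at ωB97M-V/def2-TZVP//B3LYP-D3(BJ)/def2-SVP in the gas phase goes up as the reaction energy in electronic energy between the separate, relaxed molecules of the two sides at ωB97M-V/def2-TZVP//B3LYP-D3(BJ)/def2-SVP in the gas phase goes up. In figures, a line through the 6 members gives the barrier in electronic energy above the separated molecules at ωB97M-V/def2-TZVP//B3LYP-D3(BJ)/def2-SVP in the gas phase a slope of 1.9 kcal/mol per kcal/mol against the reaction energy in electronic energy between the separate, relaxed molecules of the two sides at ωB97M-V/def2-TZVP//B3LYP-D3(BJ)/def2-SVP in the gas phase, with r squared 0.78 and a scatter of 1.4 kcal/mol. Leaving one member out gives a test of that line. A line against the reaction energy in electronic energy between the separate, relaxed molecules of the two sides at ωB97M-V/def2-TZVP//B3LYP-D3(BJ)/def2-SVP in the gas phase that was fitted without the methylthio member puts the barrier in electronic energy above the separated molecules at ωB97M-V/def2-TZVP//B3LYP-D3(BJ)/def2-SVP in the gas phase of that member at 18.8 kcal/mol, which came out 4.0 kcal/mol too high.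

Now for the six barriers themselves. Concerning their sequence, the blind forecast that the barriers would rise in the order the methoxy member, the methylthio member, the acetamido member, the ethyl member, the bromo member and the chloro member does not hold: in rising order of the barrier in electronic energy above the separated molecules at ωB97M-V/def2-TZVP//B3LYP-D3(BJ)/def2-SVP in the gas phase: the acetamido member, 8.2 kcal/mol; the methoxy member, 11.4 kcal/mol; the ethyl member, 12.7 kcal/mol; the methylthio member, 14.8 kcal/mol; the chloro member, 16.2 kcal/mol, and the bromo member, 16.4 kcal/mol, about the same. The six values span a range of 8.2 kcal/mol between the lowest and the highest value of the barrier in electronic energy above the separated molecules at ωB97M-V/def2-TZVP//B3LYP-D3(BJ)/def2-SVP in the gas phase in the series.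

Does the reaction energy go along with the barrier here?

Among the six members, in eleven of the twelve pairs that differ in both, the lower barrier in electronic energy above the separated molecules at ωB97M-V/def2-TZVP//B3LYP-D3(BJ)/def2-SVP in the gas phase goes with the lower reaction energy between the separate, relaxed molecules of the two sides, in the other one with the higher; in two further pairs the barrier differs though the reaction energy does not.

Now the saddle points themselves. Bond orders are Wiberg bond orders in the IAO basis and charges are IAO charges, at B3LYP-D3(BJ)/def2-SVP. The transition state is central in all six members. The two forming bonds can be read one at a time. In rising order of the length of C3-C4 at the transition state: the bromo member, 2.20 Å, and the chloro member, 2.20 Å, about the same; the ethyl member, 2.25 Å; the methylthio member, 2.48 Å, and the methoxy member, 2.49 Å, about the same; the acetamido member, 2.53 Å. For the other forming bond, in rising order of the length of C6-C7 at the transition state: the acetamido member, 1.81 Å; the methylthio member, 1.85 Å, and the methoxy member, 1.87 Å, about the same; the ethyl member, 1.98 Å; the bromo member, 2.03 Å, and the chloro member, 2.03 Å, about the same. Three members have a fact of their own to add. At the transition state of the methoxy member, C6-C7 is further along than C3-C4, and at the transition state of the acetamido member, C6-C7 is further along than C3-C4. Likewise, C6-C7 is further along than C3-C4 at the transition state of the methylthio member.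

And the C3-C4 distance at the transition state?

Among the six members, in twelve of the thirteen pairs that differ in both, the lower barrier in electronic energy above the separated molecules at ωB97M-V/def2-TZVP//B3LYP-D3(BJ)/def2-SVP in the gas phase goes with the longer C3-C4 distance at the transition state, in the other one with the shorter; in one further pair the barrier differs though that distance does not.

Now the charges. On the dinitrile side the calculation has a charge of -0.29 e on C4 at the transition state of the acetamido member beside a charge of -0.19 e on C4 at the transition state of the bromo member. On the furan side the atom to look at is the one that bears the group. In rising order of the charge on C3 at the transition state: the methylthio member, 0.10 e, and the bromo member, 0.12 e, about the same; the chloro member, 0.17 e; the ethyl member, 0.24 e; the acetamido member, 0.35 e; the methoxy member, 0.44 e.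

Does the charge on C3 go along with the barrier here?

Among the six members, in eleven of the thirteen pairs that differ in both, the lower barrier in electronic energy above the separated molecules at ωB97M-V/def2-TZVP//B3LYP-D3(BJ)/def2-SVP in the gas phase goes with the more positive charge on C3 at the transition state, in the other two with the less positive; in one further pair the barrier differs though that charge does not.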